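`CC(=O)[CH:5]=[N+:1]=[N-:7].C[C:9]#[C:4]CO`

Start with the ring of five atoms in which the bonds change: C5, N1 and N7 from the diazo compound, C4 and C9 from the alkyne. The reaction as drawn is `CC(=O)[CH:5]=[N+:1]=[N-:7].C[C:9]#[C:4]CO>>CC(=O)[C@H:5]1[N:1]=[N:7][C:4](CO)=[C:9]1C`. The step drawn here, read from left to right, is a 1,3-dipolar cycloaddition of a diazo compound to an alkyne.

Take the left side atom by atom. In `CC(=O)[CH:5]=[N+:1]=[N-:7]` the carbon C5 carries one hydrogen and an acetyl group, and a double bond joins it to N1, which has the formal plus charge. N1 is joined in turn to N7, the end nitrogen, with the formal minus charge. In `C[C:9]#[C:4]CO` the triple bond runs between C9 and C4. C9 holds a methyl group, and C4 holds a hydroxymethyl group.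

The right side, `CC(=O)[C@H:5]1[N:1]=[N:7][C:4](CO)=[C:9]1C`, is a single five-membered ring. Read round it: C5, N1, N7, C4, C9, and back to C5. Two bonds form, C5-C9 and N7-C4. The diazo carbon ends up bonded to the alkyne carbon with the methyl group, and the end nitrogen to the alkyne carbon with the hydroxymethyl group. C5-N1 drops to a single bond. C9-C4 is drawn triple on the left and double on the right. C5 keeps its hydrogen and its acetyl group.

For the path, two conventions come in. Unless the sentence names something else, read every energy as electronic energy at B3LYP-D3(BJ)/def2-SVP in the gas phase and every barrier as measured from the complex of the two partners. By bond order is meant the Wiberg bond order in the IAO basis, by charge the IAO charge.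

The pairs to watch are C5 with C9 and N7 with C4. 27% of the way along the stretch of the path in which the bonds change, the electronic energy at B3LYP-D3(BJ)/def2-SVP in the gas phase lies 21.0 kcal/mol above the complex of the two partners; C5-C9 measures 2.36 Å (bond order 0.21), N7-C4 measures 2.28 Å (0.22).

Where does the transition state lie? The transition state is reached at 34% of the stretch of the path in which the bonds change.

How high is the climb to it? It comes out as a 21.6 kcal/mol barrier at B3LYP-D3(BJ)/def2-SVP in the gas phase, in electronic energy, above the complex of the two partners. Beside that stands a 24.0 kcal/mol barrier at ωB97M-V/def2-TZVP//B3LYP-D3(BJ)/def2-SVP in the gas phase, in electronic energy, above the complex of the two partners.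

At this transition state the carbonyl group on C5 is s-trans, with its oxygen on the side of its bond to C5 away from the double bond C5-N1.

How far have the bond changes come there? Judged by how far the bond changes have come at the transition state, 28% on average (under 40% early, over 60% late), the transition state is early; the per cent of the stretch says where it lies on the way, which is another measure. For the whole route, the path has a single stage.

Now look again at C5 with C9 and N7 with C4. 99% of the way along the stretch of the path in which the bonds change, the electronic energy at B3LYP-D3(BJ)/def2-SVP in the gas phase lies 28.3 kcal/mol below the complex of the two partners; C5-C9 measures 1.54 Å (bond order 0.97), N7-C4 measures 1.52 Å (1.02). At 99% of that stretch the path is not yet at its end: the energy there lies 12.4 kcal/mol above the minimum at the product end of the path. For the whole step the calculation gives a -40.7 kcal/mol reaction energy at B3LYP-D3(BJ)/def2-SVP in the gas phase, in electronic energy, between the minima at the two ends of the path.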